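I start from the reacting atoms in `CO[c:2]1[n:4][n:8][cH:11][n:6][n:1]1.CC(=O)O[CH:5]=[C:10](C)C>>CO[C@:2]12[N:4]=[N:8][C@H:11]([N:6]=[N:1]1)[C@@H:5](OC(C)=O)[C:10]2(C)C`. C2 bears the methoxy group. C11 bears only a hydrogen. C5 bears the acetoxy group and a hydrogen. C10 bears two methyl groups. The ring of the first reactant has six atoms, four of them nitrogen.

Now the bonds. Two bonds form, C2-C10 and C11-C5. C10-C5 drops to a single bond. N1-N6 and N4-N8 rise to double bonds.

The step drawn here, read from left to right, is a Diels-Alder reaction of an azine with an alkene or allene.

I commit to an estimate of the height before any number. The forecaster reasoned that the acetoxy oxygen would make C10 the nucleophilic end of the alkene. It reasoned that the methoxy group would make C2 the weaker acceptor of the two ring carbons, a premise that is probably mistaken, since such a donor enriches the far carbon, C11, rather than its own. From that premise the forecaster concluded that the electronic match at C2-C10 would be poor. The forecaster thought the methyl groups on C10 and the methoxy group on C2 would make that contact costly. On its reasoning, both effects should raise the barrier above that of a well-matched pair of partners. The forecaster reasoned that two new sigma bonds in place of two pi bonds should release energy. It expected the bicyclic frame and the methyl groups to take back part of that gain.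

Now I need a convention. The setting, unless another is named: electronic energy, ωB97M-V/def2-TZVP//B3LYP-D3(BJ)/def2-SVP, the gas phase, with a barrier measured from the separated molecules.

The calculation gives a 17.9 kcal/mol barrier at ωB97M-V/def2-TZVP//B3LYP-D3(BJ)/def2-SVP in the gas phase, in electronic energy, above the separated molecules. The blind forecast of 23.0 kcal/mol for the barrier in electronic energy above the separated molecules at ωB97M-V/def2-TZVP//B3LYP-D3(BJ)/def2-SVP in the gas phase was 5.1 kcal/mol too high.

I move through the kinds of energy. With zero-point energy I arrive at a 19.4 kcal/mol barrier at ωB97M-V/def2-TZVP//B3LYP-D3(BJ)/def2-SVP in the gas phase, in electronic energy with zero-point energy, above the separated molecules. The enthalpy of activation is the heat content of the saddle point minus that of the separated molecules, with zero-point and thermal motion included. For that quantity I get an 18.4 kcal/mol barrier at ωB97M-V/def2-TZVP//B3LYP-D3(BJ)/def2-SVP in the gas phase, in enthalpy, above the separated molecules. Free energy comes next, and the harmonic treatment gives a 34.4 kcal/mol barrier at ωB97M-V/def2-TZVP//B3LYP-D3(BJ)/def2-SVP in the gas phase, in free energy (harmonic, 1 atm), above the separated molecules. Treating the low modes after Grimme gives a 34.6 kcal/mol barrier at ωB97M-V/def2-TZVP//B3LYP-D3(BJ)/def2-SVP in the gas phase, in free energy (low modes after Grimme, 1 atm), above the separated molecules. Changing the standard state, I have a 32.5 kcal/mol barrier at ωB97M-V/def2-TZVP//B3LYP-D3(BJ)/def2-SVP in the gas phase, in free energy (harmonic, 1 M), above the separated molecules. The same change with the Grimme treatment leaves a 32.7 kcal/mol barrier at ωB97M-V/def2-TZVP//B3LYP-D3(BJ)/def2-SVP in the gas phase, in free energy (low modes after Grimme, 1 M), above the separated molecules.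

Next I hold the geometries and change the level. Keeping the structures of the saddle point and of the minima on both sides as B3LYP-D3(BJ)/def2-SVP gave them, the barrier in electronic energy above the separated molecules in the gas phase is 14.1 kcal/mol at B3LYP-D3(BJ)/def2-SVP, 18.1 kcal/mol at M06-2X/def2-TZVP, 10.4 kcal/mol at PBE0-D3(BJ)/def2-SVP, 16.4 kcal/mol at ωB97X-D/def2-SVP and 17.9 kcal/mol at ωB97M-V/def2-TZVP. I take the shifts one at a time. Set against B3LYP-D3(BJ)/def2-SVP, M06-2X/def2-TZVP//B3LYP-D3(BJ)/def2-SVP raises the barrier, counted from the separated molecules, by 4.0 kcal/mol; both barriers are in electronic energy in the gas phase. Set against B3LYP-D3(BJ)/def2-SVP, PBE0-D3(BJ)/def2-SVP//B3LYP-D3(BJ)/def2-SVP lowers the barrier, counted from the separated molecules, by 3.7 kcal/mol; both barriers are in electronic energy in the gas phase. Set against B3LYP-D3(BJ)/def2-SVP, ωB97X-D/def2-SVP//B3LYP-D3(BJ)/def2-SVP raises the barrier, counted from the separated molecules, by 2.3 kcal/mol; both barriers are in electronic energy in the gas phase.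

Solvent comes last. Going from the gas phase to a conductor-like polarizable continuum model of acetonitrile at B3LYP-D3(BJ)/def2-SVP, in electronic energy, moves the barrier, counted from the separated molecules, by 0.7 kcal/mol: the two values count as about the same. Going from the gas phase to the SMD (solvation model based on density) continuum model of acetonitrile at B3LYP-D3(BJ)/def2-SVP, in electronic energy, raises the barrier, counted from the separated molecules, by 2.1 kcal/mol. Then the second solvent. Going from the gas phase to a conductor-like polarizable continuum model of toluene at B3LYP-D3(BJ)/def2-SVP, in electronic energy, moves the barrier, counted from the separated molecules, by 0.5 kcal/mol: the two values count as about the same. Going from the gas phase to the SMD (solvation model based on density) continuum model of toluene at B3LYP-D3(BJ)/def2-SVP, in electronic energy, raises the barrier, counted from the separated molecules, by 3.2 kcal/mol.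

Now I follow the step to its end. The path has a -10.2 kcal/mol reaction energy at ωB97M-V/def2-TZVP//B3LYP-D3(BJ)/def2-SVP in the gas phase, in electronic energy, between the minima at the two ends of the path. I also find a -2.2 kcal/mol reaction energy at B3LYP-D3(BJ)/def2-SVP in the gas phase, in electronic energy, between the minima at the two ends of the path. The two sides show a -20.1 kcal/mol reaction energy at ωB97M-V/def2-TZVP//B3LYP-D3(BJ)/def2-SVP in the gas phase, in electronic energy, between the separate, relaxed molecules of the two sides. The blind forecast of -20.0 kcal/mol for the reaction energy in electronic energy between the separate, relaxed molecules of the two sides at ωB97M-V/def2-TZVP//B3LYP-D3(BJ)/def2-SVP in the gas phase was 0.1 kcal/mol too high, which counts as a hit.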